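`C1CC1/[CH:5]=[S+:7]/[O-:1].C[C:6]#[C:9]Br`

Two bonds have to be made: C5-C6 and O1-C9 form, in the same step, and they close a ring. No bond is lost outright in this change, but two drawn bond orders change with it. C5-S7 drops to a single bond, and C6-C9, drawn as a triple bond in the reactant, is a double bond in the product.

One partner is `C1CC1/[CH:5]=[S+:7]/[O-:1]`. C5 carries one hydrogen and a cyclopropyl group and is double-bonded to S7. S7 carries a formal plus charge and is bonded to O1, which carries a formal minus charge. As drawn, the cyclopropyl group stands trans to O1 across the C5-S7 double bond.

The other partner is `C[C:6]#[C:9]Br`, a chain of three carbons with its triple bond between C6 and C9. C6 carries the methyl group and C9 carries the bromine.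

So the groups on the reacting atoms are these: hydrogen and cyclopropyl on C5, methyl on C6, bromine on C9. S7 and O1 carry no group of their own.

The product is `C[C:6]1=[C:9](Br)[O:1][S:7][C@H:5]1C1CC1`, a neutral five-membered ring. Walking round it, the ring atoms run C5, C6, C9, O1, S7 and back to C5, so sulfur and oxygen sit next to each other in the ring and the other three ring atoms are carbons. The formal charges of the starting S7 and O1 are gone. The methyl group is still on C6 and the bromine is still on C9, and these two carbons now share the ring's double bond. That puts the bromine on the ring carbon bonded to O1. C5 keeps its hydrogen and its cyclopropyl group and is now bonded to S7 and C6 as well. With four different substituents, C5 is a stereocentre, and the product is drawn as one configuration at that carbon.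

As drawn, this reaction is a 1,3-dipolar cycloaddition of a sulfine (a thiocarbonyl oxide) to an alkyne; a card of that class is counted over 39 such reactions that we have computed ourselves, each with a path that joins its two ends; all of them pair a thiocarbonyl S-oxide with an internal alkyne, and vary in the group trans to the oxygen on the thiocarbonyl S-oxide's hydrogen-bearing carbon and in the group on the triple bond across from the methyl group. At ωB97M-V/def2-TZVP//B3LYP-D3(BJ)/def2-SVP in the gas phase, all energies are electronic; a barrier counts from the separated molecules. The card's median barrier is 21.2 kcal/mol, and eight of ten of its barriers lie between 17.9 kcal/mol and 24.1 kcal/mol. The card's test on itself: each member is left out in turn and given the median of the others; the mean absolute error is 2.0 kcal/mol, and 49% of the estimates lie within two kcal/mol. The card's estimate for this reaction, made without it, comes to 21.2 kcal/mol. The calculation gives a barrier of 24.3 kcal/mol. That lies over the upper end of the span of the card's middle eight tenths. The estimate missed by 3.1 kcal/mol, too low; that is larger than the card's mean error of 2.0 kcal/mol. At the saddle point, for C5-C6 the card's middle eight tenths run from 2.16 Å to 2.31 Å, the card's estimate is 2.28 Å, the calculated length 2.32 Å; for O1-C9 the card's middle eight tenths run from 2.09 Å to 2.28 Å, the card's estimate is 2.20 Å, the calculated length 2.13 Å. The saddle point is early, judged by how far the bond changes have come.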